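Which bonds change when an alkynyl amide meets an alkene, and how far, and which way, is the barrier of such a step corrected?

In `C#[C:4][C:2](N)=O.C/[CH:6]=[CH:1]\C>>C#[C:4][C@@H:6](C)[C@@H:1](C)[C:2](N)=O`, the carbonyl carbon C2 carries an amino group and an oxygen and is bonded to C4, the inner carbon of a terminal alkyne; C1 and C6 are the doubly bonded carbons, each bearing a methyl group and a hydrogen. Two carbon-carbon bonds form, a carbon-carbon bond breaks and a carbon-carbon double bond becomes a single bond: this pattern the step shares with the other members of its class, steps that start from two molecules, all from a public data set, all recomputed at one level. In the steps of one class the same bonds change and the same ones share an atom; the members have at most 10 non-hydrogen atoms.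

The amide `C#[C:4][C:2](N)=O` is propiolamide, and the alkene `C/[CH:6]=[CH:1]\C` is butene drawn cis, its two methyl groups on one side of the double bond. C2-C4, the single bond between the carbonyl carbon and the alkyne, breaks. C6-C4 forms, joining the alkene to the alkyne, and C1-C2 forms, joining the alkene to the carbonyl carbon. C6-C1 drops to a single bond. The reacting atoms are C1, C2, C4 and C6, and at the saddle point they form a ring of four atoms. The product `C#[C:4][C@@H:6](C)[C@@H:1](C)[C:2](N)=O` is an open chain: C6 now bears the ethynyl group, a methyl group and a hydrogen, and C1 bears the carboxamide group, a methyl group and a hydrogen, both carbons being drawn as stereocentres.

One level throughout, B3LYP-D3(BJ)/def2-SVP, geometries and harmonic frequencies included; 298.15 K, ideal gases at 1 atm each; in this class two molecules meet at the saddle point; each barrier is taken from the separated molecules. A free energy of activation holds more than the electronic barrier: the changes in zero-point energy and thermal enthalpy, and the entropy change times minus the temperature. The electronic barrier of this step, 72.7 kcal/mol, becomes 85.6 kcal/mol in free energy: the correction amounts to +12.9 kcal/mol. At the saddle point the two partners travel and tumble as one body; the free motion that is lost shows in the entropy term, +13.6 kcal/mol by itself. The class is counted over 186 steps: their median correction is +13.8 kcal/mol, and four in five of them fall between +12.2 kcal/mol and +15.2 kcal/mol; the step told here lies inside that range. Adding 13.8 kcal/mol to the electronic barrier of each of these steps gave the one in free energy to within 1.6 kcal/mol in at least four cases in five: the margin to keep. The rule's answer for this step is 86.5 kcal/mol, the calculated barrier 85.6 kcal/mol; they part by 0.9 kcal/mol: inside the margin.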